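Start with the groups at the reacting atoms in `CC(=O)[C:1]#[N+:3][O-:8].CS[CH:5]=[CH2:7]>>CS[C@H:5]1[O:8][N:3]=[C:1](C(C)=O)[CH2:7]1`. The step drawn here, read from left to right, is a 1,3-dipolar cycloaddition of a nitrile oxide to an alkene. The left-hand molecule, `CC(=O)[C:1]#[N+:3][O-:8]`, carries an acetyl group directly on C1, and its reacting chain runs from C1 through N3 to O8, with a formal plus charge on N3 and a formal minus charge on O8. Its partner, `[CH2:7]=[CH:5]SC`, is a small alkene with a methylthio group attached through sulfur to C5, while C7 at the other end of the double bond is a bare methylene end. The right-hand side holds one molecule, `CS[C@@H:5]1[CH2:7][C:1](C(C)=O)=[N:3][O:8]1`, which has a ring of five atoms and carries no formal charges. Two bonds form. C1-C7 is a new bond from the acetyl-bearing carbon to the methylene end, and O8-C5 is a new bond from the oxygen to the sulfur-bearing carbon. As drawn, no bond breaks. C7-C5 drops to a single bond, and C1-N3, triple on the left, is a double bond on the right. C5 ends up holding both oxygen and sulfur, and it is drawn as a stereocentre of one definite hand. The two reaction energies told here are taken between the separate, relaxed molecules of the two sides, as the product side's energy less the reactant side's; throughout this class two molecules become one; a single level serves throughout, B3LYP-D3(BJ)/def2-SVP in the gas phase, for geometries and harmonic frequencies too. In electronic energy the reaction energy is -48.6 kcal/mol, with zero-point energy -44.4 kcal/mol: this step's correction comes to +4.2 kcal/mol. Every vibration keeps some energy even at absolute zero, its zero-point energy; one molecule made from two has more vibrations than the two had together. Class aside, over 22,029 computed steps in which two molecules become one, none larger than 28 non-hydrogen atoms, the corrections centre on a median of +4.5 kcal/mol, with four in five between +3.4 kcal/mol and +5.6 kcal/mol; so a step of no known class is estimated by its electronic reaction energy plus 4.5 kcal/mol, with 1.1 kcal/mol as the margin. That count is mostly of cycloadditions, though, and a whole class of any kind can lie outside its margin. For the 1,539 steps counted in this class alone the correction has a median of +3.8 kcal/mol and spans +3.0 kcal/mol to +4.6 kcal/mol in four cases of five; this step lies inside that range. On a further step of the class the estimate of the reaction energy with zero-point energy is its electronic reaction energy plus 3.8 kcal/mol, give or take 0.8 kcal/mol (how far that range reaches from its median); the margins told here describe the correction's spread, not the reaction energy's accuracy. For this step the count of molecules alone leads to -44.1 kcal/mol, the calculation to -44.4 kcal/mol: a gap of 0.3 kcal/mol, inside the count's margin of 1.1 kcal/mol. With the class known, -48.6 kcal/mol plus 3.8 kcal/mol comes to -44.8 kcal/mol, which leaves 0.4 kcal/mol to the computed -44.4 kcal/mol, inside the class's margin of 0.8 kcal/mol; on this step the rule by the count of molecules is the closer of the two. For steps of this kind the more reliable ωB97M-V/def2-TZVP puts the electronic reaction energy about 7 kcal/mol lower than B3LYP-D3(BJ)/def2-SVP does, which would make it about -56 kcal/mol for this step.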